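`C[SiH:5](C)[C@@H:7]1[CH:8]=[CH:6][CH:3]=[C:1]1c1ccc(Br)cc1`

Let us start with what the drawing gives us. The ring has five carbon atoms and two double bonds. C7 is its saturated carbon, and it carries a hydrogen and the dimethylsilyl group, whose silicon is Si5. Right next to it stands C1, a doubly bonded ring carbon that carries the para-bromophenyl group. We write the step across the board: `C[SiH:5](C)[C@@H:7]1[CH:8]=[CH:6][CH:3]=[C:1]1c1ccc(Br)cc1>>C[SiH:5](C)[C@:1]1(c2ccc(Br)cc2)[CH:7]=[CH:8][CH:6]=[CH:3]1`.

The step drawn here, read from left to right, is a [1,5]-sigmatropic shift of a silyl group around a cyclopentadiene ring.

Reading the two drawings, we see Si5-C7 break and the new bond Si5-C1 form. Around the ring, C1-C3 drops to a single bond, C6-C8 drops to a single bond, C7-C8 rises to a double bond, and C3-C6 rises to a double bond.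

From the structures alone, one would expect a silyl group to migrate easily. The forecaster reasoned that silicon should bridge C7 and C1 readily because of its size and polarizability. The forecaster thought that the aryl group should lose its conjugation with the diene on reaching a saturated carbon. The forecaster argued that silyl and aryl groups on one carbon should also make the product less stable. The forecaster concluded that the step should be uphill. The forecaster inferred that the barrier should be that of an easy shift made slightly costlier by this climb.

Before we put an energy on the board, we fix the convention: barriers are counted from the reactant at its lowest located minimum; unless something else is named they are given in electronic energy, in the gas phase, at ωB97M-V/def2-TZVP//B3LYP-D3(BJ)/def2-SVP.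

Now the height of the saddle point. The calculation arrives at a barrier of 15.0 kcal/mol in electronic energy above the reactant at its lowest located minimum at ωB97M-V/def2-TZVP//B3LYP-D3(BJ)/def2-SVP in the gas phase. The blind forecast of 16.0 kcal/mol for the barrier in electronic energy above the reactant at its lowest located minimum at ωB97M-V/def2-TZVP//B3LYP-D3(BJ)/def2-SVP in the gas phase lies 1.0 kcal/mol over the calculated value and counts as a hit.

We can now walk through the kinds of energy for this one saddle point. Next on the board stands a barrier of 14.8 kcal/mol in electronic energy with zero-point energy above the reactant at its lowest located minimum at ωB97M-V/def2-TZVP//B3LYP-D3(BJ)/def2-SVP in the gas phase. The enthalpy of activation is the heat that must go in at constant pressure to carry the reactant to the saddle point. For that quantity we write a barrier of 14.4 kcal/mol in enthalpy above the reactant at its lowest located minimum at ωB97M-V/def2-TZVP//B3LYP-D3(BJ)/def2-SVP in the gas phase. Free energy brings a barrier of 15.7 kcal/mol in free energy (harmonic, 1 atm) above the reactant at its lowest located minimum at ωB97M-V/def2-TZVP//B3LYP-D3(BJ)/def2-SVP in the gas phase. The treatment of low modes brings a barrier of 15.4 kcal/mol in free energy (low modes after Grimme, 1 atm) above the reactant at its lowest located minimum at ωB97M-V/def2-TZVP//B3LYP-D3(BJ)/def2-SVP in the gas phase. The change of standard state gives a barrier of 15.7 kcal/mol in free energy (harmonic, 1 M) above the reactant at its lowest located minimum at ωB97M-V/def2-TZVP//B3LYP-D3(BJ)/def2-SVP in the gas phase. With both treatments in place, we have a barrier of 15.4 kcal/mol in free energy (low modes after Grimme, 1 M) above the reactant at its lowest located minimum at ωB97M-V/def2-TZVP//B3LYP-D3(BJ)/def2-SVP in the gas phase.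

Now the level of theory. With the saddle point and the minima on both sides kept as optimised at B3LYP-D3(BJ)/def2-SVP, the barrier in electronic energy above the reactant at its lowest located minimum in the gas phase comes to 17.3 kcal/mol at B3LYP-D3(BJ)/def2-SVP, 18.4 kcal/mol at B3LYP/6-31G(d), 15.0 kcal/mol at M06-2X/6-31G(d), 17.3 kcal/mol at ωB97X-D/def2-SVP and 15.0 kcal/mol at ωB97M-V/def2-TZVP. We mark the shifts one at a time. Going from B3LYP-D3(BJ)/def2-SVP to B3LYP/6-31G(d)//B3LYP-D3(BJ)/def2-SVP, in electronic energy in the gas phase, raises the barrier, counted from the reactant at its lowest located minimum, by 1.1 kcal/mol. Next, going from B3LYP-D3(BJ)/def2-SVP to M06-2X/6-31G(d)//B3LYP-D3(BJ)/def2-SVP, in electronic energy in the gas phase, lowers the barrier, counted from the reactant at its lowest located minimum, by 2.3 kcal/mol. Then, going from B3LYP-D3(BJ)/def2-SVP to ωB97X-D/def2-SVP//B3LYP-D3(BJ)/def2-SVP, in electronic energy in the gas phase, moves the barrier, counted from the reactant at its lowest located minimum, by 0.0 kcal/mol, which counts as about the same.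

Last, we surround the molecule with a continuum. For one pair of models, going from the gas phase to a conductor-like polarizable continuum model of toluene at B3LYP-D3(BJ)/def2-SVP, in electronic energy, moves the barrier, counted from the reactant at its lowest located minimum, by 0.3 kcal/mol, which counts as about the same, and going from the gas phase to the SMD (solvation model based on density) continuum model of toluene at B3LYP-D3(BJ)/def2-SVP, in electronic energy, moves the barrier, counted from the reactant at its lowest located minimum, by 0.1 kcal/mol, which counts as about the same. For a second pair, going from the gas phase to a conductor-like polarizable continuum model of acetonitrile at B3LYP-D3(BJ)/def2-SVP, in electronic energy, moves the barrier, counted from the reactant at its lowest located minimum, by 0.7 kcal/mol, which counts as about the same, and going from the gas phase to the SMD (solvation model based on density) continuum model of acetonitrile at B3LYP-D3(BJ)/def2-SVP, in electronic energy, moves the barrier, counted from the reactant at its lowest located minimum, by 0.7 kcal/mol, which counts as about the same.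

That leaves the place where the step leads. We note a reaction energy in electronic energy between the minima at the two ends of the path at B3LYP-D3(BJ)/def2-SVP in the gas phase that comes to 6.3 kcal/mol. We also note a reaction energy in electronic energy between the minima at the two ends of the path at ωB97M-V/def2-TZVP//B3LYP-D3(BJ)/def2-SVP in the gas phase that comes to 4.5 kcal/mol. We add a reaction energy in electronic energy between the separate, relaxed molecules of the two sides at ωB97M-V/def2-TZVP//B3LYP-D3(BJ)/def2-SVP in the gas phase that comes to 5.2 kcal/mol. The blind forecast of 5.0 kcal/mol for the reaction energy in electronic energy between the separate, relaxed molecules of the two sides at ωB97M-V/def2-TZVP//B3LYP-D3(BJ)/def2-SVP in the gas phase lies 0.2 kcal/mol under the calculated value and counts as a hit.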